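Take the structures as drawn: `CS[C:9](=[S:5])[O:2][c:1]1ccc(C)cc1>>CS[C:9]([S:5][c:1]1ccc(C)cc1)=[O:2]`. C1 is a ring carbon, and its ring carries a methyl group para to it. O2 links C1 to C9. C9 also holds S5 by a double bond and bears another sulfur atom, which carries a methyl group. What has to change between the two ends? C1-S5 forms and C1-O2 breaks. O2-C9 gains double-bond character, and C9-S5 drops to a single bond. The step drawn here, read from left to right, is a 1,3 shift of an aryl group from oxygen to sulfur in O-aryl thiono compounds.

A barrier is always a number at some level, and the first thing a sceptic has to know is where the geometries came from. The saddle point and the minima on both sides were optimised at B3LYP-D3(BJ)/def2-SVP. Every other level here is a single point on those geometries. That leaves three open questions. How high is the barrier at each level? What separates reactant and product at each level? And how far does each single point stand from the level of the geometries?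

Unless something else is named, barriers are counted from the reactant at its lowest located minimum and given in electronic energy, in the gas phase, at B3LYP-D3(BJ)/def2-SVP. For the climb from the reactant to the saddle point, the level of the geometries brings a barrier of 41.0 kcal/mol at B3LYP-D3(BJ)/def2-SVP in the gas phase, in electronic energy, above the reactant at its lowest located minimum. Is that number tied to one level? The first single point yields a barrier of 40.4 kcal/mol at B3LYP/6-31G(d)//B3LYP-D3(BJ)/def2-SVP in the gas phase, in electronic energy, above the reactant at its lowest located minimum. Next, on the basis set of the geometries, stands a barrier of 42.1 kcal/mol at PBE0-D3(BJ)/def2-SVP//B3LYP-D3(BJ)/def2-SVP in the gas phase, in electronic energy, above the reactant at its lowest located minimum. The same functional with its other basis set gives a barrier of 39.8 kcal/mol at PBE0-D3(BJ)/def2-TZVP//B3LYP-D3(BJ)/def2-SVP in the gas phase, in electronic energy, above the reactant at its lowest located minimum. The last single point in the set comes out with a barrier of 44.5 kcal/mol at M06-2X/6-311+G(d,p)//B3LYP-D3(BJ)/def2-SVP in the gas phase, in electronic energy, above the reactant at its lowest located minimum.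

Now the two ends of the step. What lies between reactant and product at each level? The level of the geometries has a -13.5 kcal/mol reaction energy at B3LYP-D3(BJ)/def2-SVP in the gas phase, in electronic energy, between the reactant and the product, each at its lowest located minimum. In the same order of levels, the first single point has a -13.0 kcal/mol reaction energy at B3LYP/6-31G(d)//B3LYP-D3(BJ)/def2-SVP in the gas phase, in electronic energy, between the reactant and the product, each at its lowest located minimum. Then comes a -13.7 kcal/mol reaction energy at PBE0-D3(BJ)/def2-SVP//B3LYP-D3(BJ)/def2-SVP in the gas phase, in electronic energy, between the reactant and the product, each at its lowest located minimum. The next entry is a -15.9 kcal/mol reaction energy at PBE0-D3(BJ)/def2-TZVP//B3LYP-D3(BJ)/def2-SVP in the gas phase, in electronic energy, between the reactant and the product, each at its lowest located minimum. The set closes with a -13.7 kcal/mol reaction energy at M06-2X/6-311+G(d,p)//B3LYP-D3(BJ)/def2-SVP in the gas phase, in electronic energy, between the reactant and the product, each at its lowest located minimum.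

One question is left, and it concerns the barrier alone: how far does each single point stand from the level that found the saddle point? Take the levels in the same order again. For the first of them, with B3LYP-D3(BJ)/def2-SVP as the reference, B3LYP/6-31G(d)//B3LYP-D3(BJ)/def2-SVP moves the barrier, counted from the reactant at its lowest located minimum, by no more than 0.6 kcal/mol, in electronic energy in the gas phase: the two values count as about the same. For the next one, with B3LYP-D3(BJ)/def2-SVP as the reference, PBE0-D3(BJ)/def2-SVP//B3LYP-D3(BJ)/def2-SVP gives a barrier, counted from the reactant at its lowest located minimum, that is 1.1 kcal/mol higher, in electronic energy in the gas phase. Its companion on the other basis set comes after that: with B3LYP-D3(BJ)/def2-SVP as the reference, PBE0-D3(BJ)/def2-TZVP//B3LYP-D3(BJ)/def2-SVP gives a barrier, counted from the reactant at its lowest located minimum, that is 1.2 kcal/mol lower, in electronic energy in the gas phase. For the last level of the set, with B3LYP-D3(BJ)/def2-SVP as the reference, M06-2X/6-311+G(d,p)//B3LYP-D3(BJ)/def2-SVP gives a barrier, counted from the reactant at its lowest located minimum, that is 3.5 kcal/mol higher, in electronic energy in the gas phase.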